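Which way round does this azide add to this alkyne, and what barrier does each way have?

Let us begin with what is drawn. The azide is `FC(F)(F)c1cccc([N:8]=[N+:6]=[N-:5])c1`: the aryl ring sits on N8, N6 is the middle nitrogen, and N5 is the terminal one. That ring also carries a trifluoromethyl group. The alkyne is `COC(=O)C[C:3]#[CH:9]`: C3 bears a methylene that leads on to the ester group, and C9 bears a hydrogen. So each reactant has one end with a group on it and one end without.

That gives a fork, with two ways to join the ends. In the substituted carbon at substituted nitrogen path, N8-C3 forms and N5-C9 forms, and the product is `COC(=O)C[c:3]1[cH:9][n:5][n:6][n:8]1-c1cccc(C(F)(F)F)c1`. In the substituted carbon at terminal nitrogen path, N8-C9 forms and N5-C3 forms, and the product is `COC(=O)C[c:3]1[cH:9][n:8](-c2cccc(C(F)(F)F)c2)[n:6][n:5]1`. Compare the two rings with care. In the product of the substituted nitrogen path, N8 and C3 are neighbours, each bearing its group. In the other product, C9 stands between N8 and C3.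

Here is how a forecaster reasoned from the structures alone. The forecaster reasoned that the trifluoromethyl group would make the azide electron-poor. It reasoned that the occupied orbital of the alkyne would then meet the empty orbital of the azide, and that C9 should pair with N5 in that overlap. The forecaster thought that the ester group near C3 would weaken that electronic preference. In one arrangement the aryl ring on N8 and the side chain on C3 would approach one another across the forming N8-C3 bond. In the rival arrangement the aryl ring would sit beside the hydrogen on C9, and the side chain would face the bare N5. The forecaster expected that the room gained in the rival arrangement would outweigh the weak electronic bias, and that the two barriers would lie close together, with the substituted carbon at terminal nitrogen path having the lower barrier.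

What follows is electronic energy at ωB97M-V/def2-TZVP on geometries from B3LYP-D3(BJ)/def2-SVP in the gas phase, with each barrier counted from the separated molecules, wherever nothing else is named. On the order of the two paths, the blind forecast that the substituted carbon at terminal nitrogen path would have the lower barrier does not hold: the barrier in electronic energy above the separated molecules at ωB97M-V/def2-TZVP//B3LYP-D3(BJ)/def2-SVP in the gas phase on the substituted carbon at terminal nitrogen path, 20.0 kcal/mol, is higher than that on the substituted carbon at substituted nitrogen path, 16.0 kcal/mol. The blind forecast of 1.2 kcal/mol for the gap by which the substituted carbon at terminal nitrogen path would lie below the other, both barriers taken in electronic energy above the separated molecules at ωB97M-V/def2-TZVP//B3LYP-D3(BJ)/def2-SVP in the gas phase, came out 5.2 kcal/mol too large.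

Now let us walk along each path to its transition state and look at the two forming bonds. Bond orders are Wiberg bond orders in the IAO basis, at B3LYP-D3(BJ)/def2-SVP. The optimised structure has N8-C3 at 2.27 Å and N5-C9 at 2.08 Å at the transition state of the substituted carbon at substituted nitrogen path. Put as bond order, N8-C3 stands at 20% of its change in bond order, and N5-C9 stands at 26% of its change in bond order.

Take the same two measures on the rival path. Its saddle point has N8-C9 at 2.22 Å and N5-C3 at 2.15 Å at the transition state of the substituted carbon at terminal nitrogen path. N8-C9 stands at 21% of its change in bond order, and N5-C3 stands at 23% of its change in bond order. N5-C3 and N8-C9 are about equally far along at the transition state of the substituted carbon at terminal nitrogen path. For the position along the path, the transition state is early in both paths.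

Now back to your question. The substituted carbon at substituted nitrogen path is favoured over the substituted carbon at terminal nitrogen path, of the paths computed, and the barrier in electronic energy above the separated molecules at ωB97M-V/def2-TZVP//B3LYP-D3(BJ)/def2-SVP in the gas phase of the substituted carbon at substituted nitrogen path lies 4.0 kcal/mol below that of the substituted carbon at terminal nitrogen path.

Then turn to the products you met at the start. The reaction energy in electronic energy between the separate, relaxed molecules of the two sides at ωB97M-V/def2-TZVP//B3LYP-D3(BJ)/def2-SVP in the gas phase on the substituted carbon at terminal nitrogen path, -74.6 kcal/mol, and that on the substituted carbon at substituted nitrogen path, -73.8 kcal/mol, are about the same.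

Finally, the same two saddle points carry a second pair of barriers: the barrier in electronic energy above the separated molecules at B3LYP-D3(BJ)/def2-SVP in the gas phase on the substituted carbon at substituted nitrogen path, 8.6 kcal/mol, is lower than that on the substituted carbon at terminal nitrogen path, 14.1 kcal/mol.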